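What the forecaster could see was the drawn structures, the bonds that change, the level and the medium; what it could not see was any number of the calculation. The step drawn here, read from left to right, is a Diels-Alder reaction. Partner A is `[CH2:4]=[CH:3][C:5](=[CH2:9])C(F)(F)F`, which bears C3, C4, C5 and C9, and partner B is `O=C1[CH:6]=[CH:1]C(=O)C(Br)=C1`, which bears C1 and C6.

The drawing shows a good deal. In partner A the trifluoromethyl group stands on C5, an inner carbon of the diene. C9 is the methylene end joined to C5, and C4 is the methylene end joined to C3. In partner B, C1 and C6 are the two ring carbons of the double bond that carries no bromine, and each is joined to a carbonyl carbon. The other ring double bond carries the bromine. Two bonds form, C4-C1 and C9-C6. C3-C5 rises to a double bond, while C4-C3, C5-C9 and C1-C6 each drops to a single bond. The transition state is endo, and its reacting atoms form a ring of six atoms.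

The forecaster reasoned that the two carbonyl groups and the bromine would make partner B a good electron-poor partner. The forecaster reasoned that the trifluoromethyl group would make partner A a poorer donor than an alkyl-substituted diene. The forecaster concluded that the match would be only moderate. The forecaster expected a barrier above that of a quinone addition with a simple diene, and it expected one still below that of an unactivated case. The forecaster reasoned that C9 would be the less nucleophilic end of the diene. The forecaster mistakenly judged C1 and C6 to be electronically equivalent; they are only similar, since the bromine makes the ring unsymmetrical. The forecaster expected C4-C1 to be the shorter forming bond, and it expected C9-C6 to be the longer one. With a moderate pairing the forecaster expected a transition state central in position.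

The energies of the step come next. Energies are given in electronic energy with zero-point energy at ωB97M-V/def2-TZVP//B3LYP-D3(BJ)/def2-SVP in the gas phase, unless something else is named, and a barrier is counted from the separated molecules. For the frontier orbitals of the two partners, the gap from the HOMO of partner B to the LUMO of partner A at B3LYP-D3(BJ)/def2-SVP, 6.2 eV, is larger than the gap from the HOMO of partner A to the LUMO of partner B at B3LYP-D3(BJ)/def2-SVP, 3.3 eV. Reaching the saddle point costs each partner distortion energy, and the electronic distortion energy of partner B at B3LYP-D3(BJ)/def2-SVP in the gas phase, 9.0 kcal/mol, is smaller than that of partner A, 19.2 kcal/mol. Set against that cost stands the attraction of the distorted partners: the 19.2 kcal/mol of electronic energy to distort partner A, the 9.0 kcal/mol of electronic energy to distort partner B and the electronic interaction energy of -23.7 kcal/mol between them add up to the barrier of 4.5 kcal/mol in electronic energy above the separated molecules at B3LYP-D3(BJ)/def2-SVP in the gas phase. The energy of main interest in this discussion is a 13.1 kcal/mol barrier in electronic energy with zero-point energy above the separated molecules at ωB97M-V/def2-TZVP//B3LYP-D3(BJ)/def2-SVP in the gas phase. The blind forecast of 17.0 kcal/mol for the barrier in electronic energy with zero-point energy above the separated molecules at ωB97M-V/def2-TZVP//B3LYP-D3(BJ)/def2-SVP in the gas phase lies 3.9 kcal/mol over the calculated value. For the step from end to end, the calculation gives a -42.9 kcal/mol reaction energy in electronic energy with zero-point energy between the separate, relaxed molecules of the two sides at ωB97M-V/def2-TZVP//B3LYP-D3(BJ)/def2-SVP in the gas phase.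

The geometry of the saddle point is the next question. The optimised structure has C4-C1 at 2.27 Å at the transition state. The forecast of 2.22 Å for C4-C1 is 0.05 Å shorter than the calculated value and counts as a hit. The other forming bond stands with C9-C6 at 2.23 Å. The forecast of 2.38 Å for C9-C6 is 0.15 Å longer than the calculated value and counts as a hit. The path ends with C4-C1 at 1.55 Å at the product end of the path and C9-C6 at 1.55 Å.

Lengths alone leave open how much bonding exists at the saddle point. Bond orders are Wiberg bond orders in the IAO basis and charges are IAO charges, at B3LYP-D3(BJ)/def2-SVP. The two forming bonds carry a C4-C1 bond order of 0.32 at the transition state and a C9-C6 bond order of 0.34. Within the four-carbon chain of partner A, the calculation has a C3-C5 bond order of 1.34, a C4-C3 bond order of 1.51 and a C5-C9 bond order of 1.47. In partner B the corresponding value is a C1-C6 bond order of 1.44. Charge also moves between the molecules: partner A has given up 0.13 e of charge at the transition state, and partner B has taken up 0.13 e of charge at the transition state.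

How far have the forming bonds come? C4-C1 has made 32% of its change in bond order at the transition state, and C9-C6 has made 35% of its change in bond order. On average the two forming bonds stand at 34% of their change in bond order. At the transition state, C9-C6 and C4-C1 are about equally far along, with a synchronicity of 0.95 at the transition state. The path has a single stage. The blind forecast that the transition state would be central does not hold: the saddle point is early.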